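How far along its path does the saddle point lie in `[BH3-:6][NH3+:3].CC(C)[N:4]=[C:7](C)C>>[BH2:6][NH2:3].CC(C)[NH:4][CH:7](C)C`, and does this step go with others of its kind?

Let us start with the bonds that have to be made and broken. H3-N4 forms and H6-C7 forms, while H3-N3 breaks and B6-H6 breaks. That makes two bonds forming and two breaking, all four in the same step.

The step drawn here, read from left to right, is a transfer of two hydrogens from an amine borane to an imine.

Now take the molecules one at a time, and keep the labels in view. The amine borane is `[BH3-:6][NH3+:3]`. It has a boron atom, B6, joined to a nitrogen atom, N3. As drawn, B6 carries a formal negative charge and N3 a formal positive charge. B6 bears three hydrogens, and H6 is one of them. N3 bears three hydrogens, and H3 is one of them. Neither atom bears a carbon group, so this partner is all boron, nitrogen and hydrogen.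

The imine is `CC(C)[N:4]=[C:7](C)C`. Its double bond joins N4 to C7. C7 bears two methyl groups and no hydrogen. N4 bears one isopropyl group and no hydrogen. The two hydrogens that move therefore sit on neighbouring atoms of one partner, B6 and N3, and they go to neighbouring atoms of the other, C7 and N4.

Follow each of them in turn. H3 starts on N3 and ends on N4, going from one nitrogen to another. H6 starts on B6 and ends on C7, going from boron to carbon. The C7-N4 bond drops to a single bond. The methyl groups and the isopropyl group stay where they are, and so do the other two hydrogens on B6 and the other two on N3.

That brings us to the products. One is `[BH2:6][NH2:3]`, in which B6 and N3 each bear two hydrogens and the formal charges are gone. The other is `CC(C)[NH:4][CH:7](C)C`, a secondary amine. Its N4 bears the former H3, and its C7 bears the former H6 and the two methyl groups, which makes C7 the central carbon of a second isopropyl group on N4.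

Counted from the complex of the two partners, the energies are electronic, at B3LYP-D3(BJ)/def2-SVP in the gas phase; how far a bond has come is measured by the share made of its change in Wiberg bond order from end to end of the path. The step has a barrier of 19.3 kcal/mol and a reaction energy of -15.5 kcal/mol. The saddle point in numbers: H3-N4 1.21 Å (bond order 0.53), H6-C7 1.78 Å (bond order 0.18), H3-N3 1.40 Å (bond order 0.37) and B6-H6 1.30 Å (bond order 0.74). 37%: so far, on the mean, the four forming and breaking bonds have come at the saddle point; over 82 steps of the class, computed alike, the median is 38%, and the middle eight tenths run from 35% to 40%: this step lies inside that span. These steps split at their median reaction energy, -20.6 kcal/mol: the more downhill half has its saddle points at a median of 38%, the other half at 38%: within a point of each other: in this class the two halves do not part; this step is of the less downhill half. Three classes, computed alike and ordered by their median reaction energies, each with that median and, behind it, the median of how far the bonds have come at its saddle points: 231 steps of the kind a diimide reduction of an alkene: -71.4 kcal/mol, 21%; this step's own class, 82 steps: -20.6 kcal/mol, 38%; 354 steps of the kind a four-electron ring opening of a 1-azetine: -6.3 kcal/mol, 47%. On a next step of this step's class allow for 3 points to either side of the class's median: eight of ten or more of its steps lie within that.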